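`COc1cc2c(cc1OC)nc(N[C@H]1CC[C@H:6]([C:2](=O)[N:5]3[CH2:4][CH2:3][N:9]([CH3:8])[CH2:7][CH2:1]3)CC1)cn2`

The quinoxaline with its methoxy groups, the cyclohexane ring and the carbonyl at C2 look the same on both sides of this step. Here is the whole molecule: `COc1cc2c(cc1OC)nc(N[C@H]1CC[C@H:6]([C:2](=O)[N:5]3[CH2:4][CH2:3][N:9]([CH3:8])[CH2:7][CH2:1]3)CC1)cn2`. No bond forms or breaks: this is a piperazine ring leaving its chair. The moving part runs C4-C3-N9-C7-C1-N5, and that path closes on itself through the N5-C4 bond, which gives the whole piperazine ring. N5 links the ring to the carbonyl carbon C2, and through C2 to C6 of the cyclohexane, while N9 carries the methyl group C8. OrbMol v2 (a neural network potential) supplied both geometries and energies. A chair lies at the start and a twist-boat at the end. The chair is the one in which C8 on N9 is axial.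

The forecaster first noticed that the ring held an amide nitrogen, N5, flattened by the C2 carbonyl, and a pyramidal amine nitrogen, N9, carrying methyl C8, and reasoned that a flattened ring atom already paid part of the torsional distortion a half-chair demands, which put the barrier beneath that of an all-carbon ring. The forecaster also counted on the carbon-nitrogen bonds and the lone pair on N9 to ease eclipsing, but judged that keeping the amide planar during the twist, with C1 and C4 strained against the carbonyl oxygen and C6, won back some of that cost. The start, in the forecaster's view, was not the best chair, as axial C8 pressed on the axial hydrogens of C1 and C4, and that penalty lifted the reference energy and trimmed both answers. In the twist-boat, the forecaster reasoned, C8 could swing to a pseudo-equatorial place and release those contacts, leaving the end only a little above the start. The quinoxaline and the cyclohexane were taken as spectators, and the amide rotation as largely untouched.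

Take the energies in the order the ring meets them. Numbers mean gas-phase electronic energy, measured from the starting minimum. The ring makes a climb of 7.3 kcal/mol to the saddle point. The barrier is that of a single starting conformer. For the barrier the forecast was 7.5 kcal/mol, 0.2 kcal/mol too high. The end lies 4.4 kcal/mol above the start. On the end minus the start the forecaster offered 2.8 kcal/mol, which is 1.6 kcal/mol too low. The twist-boat sits behind a barrier of 2.9 kcal/mol for the way back.

Turn now to the nitrogens of the ring, starting with N9, bonded to C3, C7 and C8. At the transition state the angle sum at N9 comes to 335°; it is about 335° in the chair and about 335° in the twist-boat. N5 holds the amide link to C2 and joins C1 and C4 in the ring. The tilt about C2-N5, counted from flat, measures about 5° in the transition structure. All of these figures come from a single calculated path from chair to twist-boat. The potential approximates ωB97M-V/def2-TZVPD. Keep the methyl group C8 in mind when you read the start of this path. A chair with an axial group need not be the lower of the ring's two chairs. Treat the numbers here as belonging to this one stretch of the ring's motion. The opposite chair lies beyond this step and was not calculated.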